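`C/[N:4]=[N+:7](\C)[N-:5]C(=O)C(F)(F)F.C=CC[CH:1]=[CH2:3]`

Which bonds have to be made, and which double bonds have to become single, among N4, N5, N7, C1 and C3 in `C/[N:4]=[N+:7](\C)[N-:5]C(=O)C(F)(F)F.C=CC[CH:1]=[CH2:3]>>C=CC[C@H:1]1[N:5](C(=O)C(F)(F)F)[N:7](C)[N:4](C)[CH2:3]1`?

The step drawn here, read from left to right, is a 1,3-dipolar cycloaddition of an azimine to an alkene.

Two bonds form: N4-C3 and N5-C1. N4-N7 drops to a single bond, and C3-C1 drops to a single bond.

What stands along the chain of three nitrogens? The azimine is an open chain running N4, N7, N5. N4 is joined to N7 by the double bond and carries a methyl group. N7, the middle nitrogen, carries a second methyl group and the formal positive charge. N5 carries the formal negative charge and a trifluoroacetyl group, a carbonyl whose carbon bears a trifluoromethyl group.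

What does the alkene bring? It is a chain of five carbons with two terminal double bonds, separated by one methylene group. One of these double bonds reacts: C3 is its methylene end, and C1 bears one hydrogen and an allyl group. The other double bond stands inside that allyl group and is drawn unchanged in the product.

Which end meets which? N4 bonds to C3, and N5 bonds to C1. At the saddle point the reacting atoms form a ring of five atoms, and the shape is exo.

What is new in the product? The molecule is neutral as drawn. A saturated ring of five atoms has closed, with three nitrogens in a row and two carbons, and C1 is a new stereocentre that bears the allyl group.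

The geometries come from B3LYP-D3(BJ)/def2-SVP; the barriers, electronic energies in the gas phase, count from the separated molecules. The barrier of this step: 4.1 kcal/mol at B3LYP-D3(BJ)/def2-SVP; 12.5 kcal/mol at ωB97M-V/def2-TZVP; the move, +8.4 kcal/mol. The 154 steps of its class computed alike show +7.6 kcal/mol in the median for that change, eight of ten between +5.4 kcal/mol and +9.5 kcal/mol: this step lies inside that span. What to allow for on a next step of this class computed alike: 2.2 kcal/mol around the barrier at B3LYP-D3(BJ)/def2-SVP with the class's median added, as in eight of ten or more of these steps. Held against this step: the sum, 11.7 kcal/mol, lies 0.8 kcal/mol from the barrier at ωB97M-V/def2-TZVP, 12.5 kcal/mol: inside the allowance.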